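`Cl/[CH:4]=[CH:3]\[CH:6]=[CH:1]/[CH:8]=[CH2:9]`

The bonds to be made and broken, from the new C9-C4 link between the chain ends to the C3-C4 double bond that gives way to it, are read from the labelled reaction `Cl/[CH:4]=[CH:3]\[CH:6]=[CH:1]/[CH:8]=[CH2:9]>>Cl[C@@H:4]1[CH2:9][CH:8]=[CH:1][CH:6]=[CH:3]1`. As drawn, from left to right, this step is a 6 pi electrocyclic ring closure. The reactant, `[CH2:9]=[CH:8]/[CH:1]=[CH:6]\[CH:3]=[CH:4]/Cl`, is an open chain of six carbon atoms, running C4, C3, C6, C1, C8, C9, with three conjugated double bonds: C3-C4, C1-C6 and C9-C8. The chain carries one substituent. C4, at one terminus, bears a chlorine atom and one hydrogen. C9, at the other terminus, is an unsubstituted methylene end with two hydrogens. Each of the four inner carbons, C3, C6, C1 and C8, bears one hydrogen. Two of the double bonds have a drawn configuration: across C1-C6, the chain atoms C3 and C8 stand cis, and across C3-C4, the chlorine atom and C6 stand cis. One bond forms in this step: C9-C4, between the two termini. C9-C8 drops to a single bond, C1-C6 drops to a single bond, and C3-C4 drops to a single bond. C8-C1 rises to a double bond, and C6-C3 rises to a double bond. No bond breaks as drawn, the carbon-chlorine bond stays in place, and every hydrogen stays on its carbon. Reactant and product are neutral isomers with no formal charges. What is new in the product, `Cl[C@H:4]1[CH:3]=[CH:6][CH:1]=[CH:8][CH2:9]1`, is a six-membered carbon ring closed by C9-C4. C4 now bears chlorine, hydrogen, C3 and C9 as a stereocentre, drawn in one configuration, and C9 is a ring methylene group between C4 and C8. In this class one molecule passes through the saddle point; level, geometries and harmonic frequencies: B3LYP-D3(BJ)/def2-SVP; an ideal gas, 298.15 K, 1 atm; barriers count from the reactant at its lowest located minimum. A Gibbs free energy of activation adds to the electronic barrier the changes in zero-point energy, thermal enthalpy and, times minus the temperature, entropy. In electronic energy 34.8 kcal/mol, in free energy 35.6 kcal/mol: this reaction's correction comes to +0.8 kcal/mol. One molecule keeps its translation and nearly all its rotation: the entropy term alone comes to +2.1 kcal/mol. 173 reactions of the class are counted: their median correction is +0.8 kcal/mol, and four of five run from 0.0 kcal/mol to +1.3 kcal/mol; here it lies inside that range. Adding 0.8 kcal/mol to the electronic barrier of each of these reactions gave the one in free energy to within 0.8 kcal/mol in at least four cases in five: the margin to keep. 34.8 kcal/mol plus 0.8 kcal/mol makes 35.6 kcal/mol; computed: 35.6 kcal/mol; the gap, 0.0 kcal/mol, lies inside the margin.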